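Question: which bonds change as this one molecule gives two, and what barrier does the calculation find for that step? Read off the drawing, the reactant `C[CH:5]([CH3:3])[N:8](N)[N:2]=O` has N8 bearing an amino group, the nitroso group through N2, and C5, while C5 carries a hydrogen and two methyl groups, one of which is C3: `C[CH:5]([N:8](N)[N:2]=O)[CH3:3]>>C/[CH:5]=[N:8]/N.O=[N:2][CH3:3]`. In this step a carbon-nitrogen bond forms, a carbon-carbon bond breaks, a nitrogen-nitrogen bond breaks and a carbon-nitrogen single bond becomes a double bond; the steps of its class, steps that start from one molecule, taken from a public data set and computed anew, all share this pattern of bonds between the same elements. In the steps of one class the same bonds change and the same ones share an atom; the members have at most 9 non-hydrogen atoms. C3 is a carbon with three hydrogens, and its one bond to a heavy atom is the bond to C5. N2 is bonded to N8 and doubly bonded to its oxygen, and it carries no carbon. C3-N2 forms, joining that methyl carbon to the nitroso nitrogen. C5-C3 breaks, and N8-N2 breaks, which parts the nitroso group from N8. C5-N8 rises to a double bond. At the saddle point C3, C5, N8 and N2 make up a ring of four atoms. The product side holds two molecules: `C/[CH:5]=[N:8]/N`, whose new feature is the double bond between C5 and N8, with C5 bearing one hydrogen and one methyl group and N8 bearing the amino group, and `O=[N:2][CH3:3]`, whose new feature is N2 bearing the methyl carbon C3 beside its oxygen. The two barriers are taken from the minimum at the reactant end of the path; one level serves throughout, B3LYP-D3(BJ)/def2-SVP in the gas phase, for geometries and harmonic frequencies too; in this class one molecule passes through the saddle point. The energy that vibrations keep at absolute zero, the zero-point energy, differs between starting point and saddle point: that difference is added to the electronic barrier. This step's barrier: 75.5 kcal/mol in electronic energy, 71.7 kcal/mol with zero-point energy; the correction is -3.8 kcal/mol. Four in five of 55 counted steps of the class show a correction from -3.9 kcal/mol to -1.9 kcal/mol, median -3.0 kcal/mol; this step's correction lies inside that range. On a further step of the class take 3.0 kcal/mol off the electronic barrier and keep a margin of 1.1 kcal/mol: that held in at least four of five counted steps. What the median correction gives here, 72.5 kcal/mol, misses the computed 71.7 kcal/mol by 0.8 kcal/mol: inside the margin.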